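In `O=[C:7]=[CH2:6].CSC=[C:5]=[O:3]>>CS/C=[C:5]1/[CH2:6][C:7](=O)[O:3]1`, the bonds to be made are C6-C5 and C7-O3, while C6-C7 and C5-O3 each drops to a single bond. The step drawn here, read from left to right, is a [2+2] cycloaddition of two ketenes to a 4-alkylidene beta-lactone (the diketene type). On the left stand two ketenes. One is the parent ketene, with a methylene end at C6 double-bonded to C7, and C7 carries the ketene oxygen. The other has O3 double-bonded to C5, and C5 is double-bonded to a carbon bearing one hydrogen and a methylthio group. On the right stands a single molecule with a four-membered ring of three carbons and one oxygen. C6 is the methylene carbon of the product, bonded to C5 and C7. C7 is the lactone carbonyl carbon, and its ring oxygen is O3. C5 is bonded to O3 and, outside the ring, has a double bond to the carbon bearing the methylthio group. Each reaction energy is taken between the separate, relaxed molecules of the two sides; the two levels differ in how the energy is computed, not in the structures: the geometries are those of B3LYP-D3(BJ)/def2-SVP; the comparison is of electronic energies in the gas phase. From M06-2X/def2-TZVP to ωB97M-V/def2-TZVP this step's reaction energy goes from -25.4 kcal/mol to -25.9 kcal/mol; that is a shift of -0.5 kcal/mol. Over 134 counted steps of this class, shifts run from -2.5 kcal/mol to -1.3 kcal/mol in eight cases of ten, with a median of -1.9 kcal/mol; not among those counted, this step lies over that span. Given a further step of the class, take 1.9 kcal/mol off the value at M06-2X/def2-TZVP, and the result estimates that step's reaction energy at ωB97M-V/def2-TZVP, with a margin of 0.6 kcal/mol (how far that span reaches from its median); the margin tells how well the one level can stand in for the other in this class, not how accurate either is. On this step: -25.4 kcal/mol less 1.9 kcal/mol gives -27.3 kcal/mol; the calculation at ωB97M-V/def2-TZVP has -25.9 kcal/mol; the two values lie 1.4 kcal/mol apart, outside the margin.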